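Read from the drawing, `Clc1ccc([N:9]=[N+:2]=[N-:8])cc1.CS[C:1]#[CH:6]>>CS[c:1]1[n:8][n:2][n:9](-c2ccc(Cl)cc2)[cH:6]1` joins two small molecules whose reacting atoms carry distinct groups. N9, the azide nitrogen attached to the ring, bears the chlorophenyl group, N2 is the central azide nitrogen, and N8 is the terminal one, with no substituent. On the triple bond, C1 carries the methylthio group through sulfur, while C6 is the terminal carbon and bears a hydrogen. As drawn, from left to right, this step is a 1,3-dipolar cycloaddition of an azide to an alkyne. Partner A is `[N-:8]=[N+:2]=[N:9]c1ccc(Cl)cc1`, which bears N2, N8 and N9, and partner B is `[CH:6]#[C:1]SC`, which bears C1 and C6.

The new bonds are N9-C6 and N8-C1. In the product `CS[c:1]1[cH:6][n:9](-c2ccc(Cl)cc2)[n:2][n:8]1`, N9 keeps the chlorophenyl group and stands beside C6, while N8 stands beside C1, which keeps the methylthio group. The drawn product holds a five-membered ring of three nitrogens and two carbons.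

From these structures, the methylthio group would be expected to act as a pi donor through its sulfur lone pair. The forecaster reasoned that this donation would raise the occupied pi orbital of partner B and concentrate its density at C6. The forecaster reasoned that the chlorophenyl group would be mildly withdrawing and would lower the empty orbital of partner A, but mistakenly expected its largest coefficient on N9, whereas in an azide that orbital is larger on the terminal nitrogen, N8. On the forecaster's premise, the main interaction should be donation from the orbital at C6 into the orbital at N9. The forecaster concluded that N9-C6 should run ahead at the transition state and that N8-C1 should lag and stay longer. The forecaster reasoned that both partners would have to distort before their orbitals could overlap well, and that the donor should trim the barrier only slightly.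

The saddle point shows 2.15 Å for N9-C6 and 2.23 Å for N8-C1 at the transition state. The forecast of 2.12 Å for N9-C6 turned out 0.03 Å too short, which counts as a hit. The forecast of 2.30 Å for N8-C1 turned out 0.07 Å too long, which counts as a hit.

How far have these bonds come? Bond orders are Wiberg bond orders in the IAO basis and charges are IAO charges, at B3LYP-D3(BJ)/def2-SVP. The bond order of N9-C6 at the transition state, 0.29, and that of N8-C1, 0.28, are about the same. Inside the partners, the same structure has a bond order of 2.15 for N2-N8 at the transition state and a bond order of 2.44 for C6-C1. N9-C6 has covered 24% of the way to its product bond order, and N8-C1 has covered 21% of the way to its product bond order. The geometry carries a synchronicity of 0.95 at the transition state. As for the relative progress of the two new bonds, the blind forecast that N9-C6 would be further along than N8-C1 at the transition state does not hold: N9-C6 and N8-C1 are about equally far along at the transition state. Along the path the bonds change in one stage, and along the path N9-C6 and N8-C1 change together.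

Where does the saddle point lie between the two ends of the path? On average the two forming bonds stand at 23% of their change in bond order at the transition state, and the transition state is early.

How high is the barrier? For what comes now, energies are given in electronic energy at ωB97M-V/def2-TZVP//B3LYP-D3(BJ)/def2-SVP in the gas phase and a barrier is counted from the separated molecules, unless something else is named. The calculation gives an 18.8 kcal/mol barrier above the separated molecules, in electronic energy at ωB97M-V/def2-TZVP//B3LYP-D3(BJ)/def2-SVP in the gas phase. The blind forecast of 19.5 kcal/mol for the barrier in electronic energy above the separated molecules at ωB97M-V/def2-TZVP//B3LYP-D3(BJ)/def2-SVP in the gas phase turned out 0.7 kcal/mol too high, which counts as a hit. The step ends with a reaction energy that comes to -71.0 kcal/mol between the separate, relaxed molecules of the two sides, in electronic energy at ωB97M-V/def2-TZVP//B3LYP-D3(BJ)/def2-SVP in the gas phase.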